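Groups at the reacting atoms, read off `C=[C:3]=[N:7]/[CH:2]=[CH:9]\C>>C=[C:3]1[N:7]=[CH:2][CH:9]1C`: C3 is the middle carbon of a cumulated chain, with a terminal methylene on one side and N7 on the other; N7 carries a propenyl group through C2; C2 bears one hydrogen; C9 bears one hydrogen and a methyl group, drawn cis to N7 across the C2-C9 double bond. This step is classed by the bonds that change in it: a carbon-carbon bond forms, a carbon-nitrogen single bond becomes a double bond, a carbon-carbon double bond becomes a single bond and a carbon-nitrogen double bond becomes a single bond; the other members are steps that start from one molecule, taken from a public data set and computed anew, that share this pattern. Of a structure only the changing bonds, and which of them have an atom in common, decide on membership; 10 non-hydrogen atoms is the largest member's size. The reactant is an open-chain ketenimine, and its nitrogen also holds an alkenyl group. Along C3, N7, C2 and C9 the drawing reads double bond, single bond, double bond, and neither molecule carries a formal charge. The two ends of that run, C3 and C9, are the atoms that get joined. C9-C3 forms. N7-C3 drops to a single bond. C2-N7 rises to a double bond. C2-C9 drops to a single bond. Reactant and product are isomers. The product is a four-membered ring closed by the new bond, with its one ring double bond between N7 and C2. C3 now bears the methylene end as a double bond outside the ring, C2 its one hydrogen as a ring imine carbon, and C9, singly bonded on all sides, its hydrogen and methyl group. Electronic energies in the gas phase, barriers from the minimum at the reactant end of the path; both levels on geometries from B3LYP-D3(BJ)/def2-SVP. At M06-2X/def2-TZVP this step's barrier is 44.0 kcal/mol, at ωB97M-V/def2-TZVP 42.1 kcal/mol: a move by -1.9 kcal/mol. The class's own record, 289 steps computed alike: a median move of -2.1 kcal/mol, eight of ten from -2.8 kcal/mol to -1.5 kcal/mol: this step lies inside that span. For a next step computed alike expect the barrier at ωB97M-V/def2-TZVP within 0.7 kcal/mol of its barrier at M06-2X/def2-TZVP plus the class's median: eight of ten or more of the counted steps lay inside. This step's own barriers, 44.0 kcal/mol at M06-2X/def2-TZVP and 42.1 kcal/mol at ωB97M-V/def2-TZVP, differ by 1.9 kcal/mol; the sum with the median, 41.9 kcal/mol, is 0.2 kcal/mol off, within the allowance. This step is itself among the 289 steps counted.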